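Study notes, one rearrangement. What the forecaster could see: the structures, the list of changing bonds, the level, the medium and what was asked. What it could not see: any number of the calculation.

In the reactant `[CH2:9]=[CH:2][C@H:8]([O:4][C:6](=[CH2:1])OC)c1ccccc1F`, O4 links C6 to C8. C6 carries the methoxy group and the methylene end C1. C8 carries the fluorinated aryl ring and the vinyl group made of C2 and C9. The product is `CO[C:6](=[O:4])[CH2:1][CH2:9]/[CH:2]=[CH:8]/c1ccccc1F`. C1-C9 forms and O4-C8 breaks. C6-O4 rises to a double bond, the ester carbonyl, and C8-C2 rises to a double bond beside the ring. C1-C6 and C2-C9 each drop to a single bond. The six atoms O4, C8, C2, C9, C1 and C6 make up the ring of the transition state, and that ring is a boat.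

The forecaster reasoned that a boat would have poorer overlap than a chair and would cost more. It expected the methoxy group to raise the energy of the pi system that attacks C9 and to stabilise the developing carbonyl at C6. The forecaster argued that the aryl group on C8 should support positive character at the carbon losing its oxygen. Both groups were expected to make the shift easier than in the bare parent. They should also give a transition state with the carbon-oxygen bond well stretched and the new carbon-carbon bond still long. The forecaster reasoned that the barrier of a chair should be raised by the boat penalty and by a conformational cost. From there the forecaster inferred a barrier, a length for C1-C9, a length for O4-C8, and a transition state that would be early in terms of the new bond.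

Now the geometry. The saddle point has a single imaginary frequency of 358i cm-1. The optimised structures have C1-C9 measuring 1.55 Å at the product end of the path and C1-C9 measuring 2.78 Å at the transition state. The forecast of 2.35 Å for C1-C9 was 0.43 Å too short. The carbon-oxygen bond on the other side of the ring starts from O4-C8 measuring 1.46 Å at the reactant end of the path and stands at O4-C8 measuring 1.88 Å at the transition state. The forecast of 2.05 Å for O4-C8 was 0.17 Å too long.

By bond order is meant the Wiberg bond order in the IAO basis, by charge the IAO charge, at B3LYP-D3(BJ)/def2-SVP. The saddle point carries C1-C9 with a bond order of 0.15 at the transition state and O4-C8 with a bond order of 0.46. The ester side has C6-O4 with a bond order of 1.28 and C1-C6 with a bond order of 1.55. The aryl side has C8-C2 with a bond order of 1.22 and C2-C9 with a bond order of 1.72. C1-C9 has covered 15% of the way to its product bond order, and O4-C8 has covered 48% of the way to its product bond order. The two forming and breaking bonds have made 31% of their change in bond order on average, with a synchronicity of 0.48 at the transition state. The blind forecast that the transition state would be early holds: the transition state is early.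

Now the energies. Unless something else is named, an energy here is an electronic energy at ωB97M-V/def2-TZVP on geometries from B3LYP-D3(BJ)/def2-SVP in the gas phase, and a barrier is counted from the reactant at its lowest located minimum. For the whole step the calculation finds a reaction energy of -37.8 kcal/mol in electronic energy between the separate, relaxed molecules of the two sides at ωB97M-V/def2-TZVP//B3LYP-D3(BJ)/def2-SVP in the gas phase. And how high is the climb? With the saddle point and the minima on both sides kept as optimised at B3LYP-D3(BJ)/def2-SVP, the barrier in electronic energy above the reactant at its lowest located minimum in the gas phase comes to 19.1 kcal/mol at B3LYP-D3(BJ)/def2-SVP, 18.5 kcal/mol at B3LYP/6-31G(d), 17.3 kcal/mol at B3LYP-D3(BJ)/6-31G(d), 23.8 kcal/mol at ωB97X-D/def2-TZVP and 25.1 kcal/mol at ωB97M-V/def2-TZVP. The blind forecast of 27.0 kcal/mol for the barrier in electronic energy above the reactant at its lowest located minimum at ωB97M-V/def2-TZVP//B3LYP-D3(BJ)/def2-SVP in the gas phase was 1.9 kcal/mol too high, which counts as a hit.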